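Faced with `O=[C:9](O)[NH:6]C[N:2]=[O:1]>>O=[C:9](O)[O:1][N:2]1C[NH:6]1`, the forecaster thought that three bond changes would fold into one event. Before we follow that thought, read the drawing with me. On the left you have a chain: C9 carries a carbonyl oxygen and a hydroxyl group and is bonded to N6, a methylene carbon joins N6 to N2, and N2 is double-bonded to O1. On the right, O1 is bonded to both C9 and N2, and N2, N6 and the methylene carbon make up a three-membered ring. What has to happen, then? C9-O1 forms, N6-C9 breaks, N6-N2 closes, and N2-O1 drops to a single bond.

What would you say from the structures alone? The forecaster pictured the carboxyl group migrating from nitrogen to oxygen while the small ring was stitched shut. It reasoned that this combination would have no low-energy channel. The four-centre array should force poor orbital alignment between the departing N6-C9 bond and the incoming C9-O1 bond. The forecaster argued that the step would have to break a strong carbon-nitrogen bond and build the small ring and convert the nitroso group into a weaker nitrogen-oxygen single bond. The nitroso oxygen should also be a weak nucleophile. The forecaster concluded that all of this should weigh heavily on the barrier.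

Where on the path should the transition state fall? The product should lie above the reactant, and the transition state should then resemble the product and fall late. And the two new bonds? The forecaster reasoned that C9 would have to be close to tetrahedral for N6-C9 to release. C9-O1 should therefore be fairly advanced. N6-N2 should lag somewhat and remain noticeably longer than the final single bond.

Now you can put all of that beside the calculation. How high is the climb? Keep one convention in mind: energies are given in electronic energy at ωB97M-V/def2-TZVP//B3LYP-D3(BJ)/def2-SVP in the gas phase, unless something else is named, and a barrier is counted from the minimum at the reactant end of the path. In the calculation, with the saddle point and the minima on both sides kept as optimised at B3LYP-D3(BJ)/def2-SVP, the barrier in electronic energy above the minimum at the reactant end of the path in the gas phase comes to 77.4 kcal/mol at B3LYP-D3(BJ)/def2-SVP, 73.4 kcal/mol at M06-2X/def2-TZVP and 73.6 kcal/mol at ωB97M-V/def2-TZVP. The blind forecast of 55.0 kcal/mol for the barrier in electronic energy above the minimum at the reactant end of the path at ωB97M-V/def2-TZVP//B3LYP-D3(BJ)/def2-SVP in the gas phase lies 18.6 kcal/mol under the calculated value. Across the whole step the calculation gives a 27.3 kcal/mol reaction energy in electronic energy between the minima at the two ends of the path at ωB97M-V/def2-TZVP//B3LYP-D3(BJ)/def2-SVP in the gas phase.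

What does the saddle point look like? It is a true saddle point, with a single imaginary frequency of 588i cm-1. Of the stretching of the three forming and breaking bonds in the imaginary mode, C9-O1 makes up 48%. Take the ring closure next, where the optimised structure has N6-N2 at 1.58 Å at the transition state, beside N6-N2 at 1.45 Å at the product end of the path. The blind forecast of 1.95 Å for N6-N2 at the transition state is 0.37 Å longer than the calculated value. Turn now to the oxygen end, with C9-O1 at 1.80 Å and then C9-O1 at 1.35 Å at the product end of the path. On this distance, the blind forecast of 1.75 Å for C9-O1 at the transition state is 0.05 Å shorter than the calculated value and counts as a hit. That leaves the bond that breaks. The path opens with N6-C9 at 1.37 Å at the reactant end of the path, and the saddle point has N6-C9 at 1.59 Å at the transition state.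

What about the electrons? Charges are IAO charges and bond orders are Wiberg bond orders in the IAO basis, at B3LYP-D3(BJ)/def2-SVP. Look at the oxygen, with a charge of -0.22 e on O1 at the reactant end of the path and a charge of -0.45 e on O1 at the transition state. For the nitrogen, compare a charge of -0.35 e on N6 at the reactant end of the path with a charge of -0.16 e on N6 at the transition state. The saddle point itself carries a bond order of 0.80 for N6-N2, a bond order of 0.43 for C9-O1 and a bond order of 0.70 for N6-C9.

How far has each bond come? N6-N2 stands at 79% of its change in bond order. C9-O1 stands at 41% of its change in bond order, and N6-C9 stands at 38% of its change in bond order. The blind forecast that N6-N2 would lag behind C9-O1 does not hold: N6-N2 is ahead. On average the three forming and breaking bonds stand at 53% of their change in bond order. Where, then, does the saddle point stand on the path? The blind forecast that the transition state would be late does not hold: the transition state is central.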